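Reading `CC[N+:8](=[CH2:6])[O-:3].CO/[CH:5]=[CH:4]/C#N>>CC[N:8]1[CH2:6][C@H:5](OC)[C@@H:4](C#N)[O:3]1`, I need two new bonds: C6-C5 and O3-C4. C6-N8 drops to a single bond. C5-C4 drops to a single bond. I see no drawn bond that breaks.

The step drawn here, read from left to right, is a 1,3-dipolar cycloaddition of a nitrone to an alkene.

Now I place the atoms. C6 is the methylene end of the nitrone. N8 carries the ethyl group and O3, with a formal positive charge on N8 and a formal negative charge on O3. C5 carries the methoxy group. C4 carries the cyano group. So C5, with its methoxy group, ends up bonded to C6, and C4, with its cyano group, ends up bonded to O3. The product ring has five members: N8, C6, C5, C4 and O3. Both formal charges are gone in it.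

At the saddle point the reacting atoms form a ring of five atoms, and the transition state is exo. I fix where the structures come from. The saddle point and the minima on both sides were optimised at B3LYP-D3(BJ)/def2-SVP. Every other level is a single point on those geometries.

How high is this barrier? By how much does the number differ from level to level? What is the reaction energy at each level?

The setting, unless another is named: electronic energy, B3LYP-D3(BJ)/def2-SVP, the gas phase, with a barrier measured from the separated molecules.

I start with the dispersion term. At B3LYP-D3(BJ)/def2-SVP, in electronic energy, the D3(BJ) dispersion term lowers the barrier, counted from the separated molecules, by 6.4 kcal/mol. Next comes the level that keeps the basis set of the geometry. In electronic energy in the gas phase, the change from B3LYP-D3(BJ)/def2-SVP to ωB97X-D/def2-SVP//B3LYP-D3(BJ)/def2-SVP raises the barrier, counted from the separated molecules, by 2.5 kcal/mol. The remaining level has another functional and another basis set. In electronic energy in the gas phase, the change from B3LYP-D3(BJ)/def2-SVP to M06-2X/def2-TZVP//B3LYP-D3(BJ)/def2-SVP raises the barrier, counted from the separated molecules, by 6.9 kcal/mol.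

Now I write down the barriers themselves, in the same order. The geometry's own level has an 11.4 kcal/mol barrier in electronic energy above the separated molecules at B3LYP-D3(BJ)/def2-SVP in the gas phase. The same structures carry a 17.8 kcal/mol barrier in electronic energy above the separated molecules at B3LYP/def2-SVP//B3LYP-D3(BJ)/def2-SVP in the gas phase. For the next level I note a 13.9 kcal/mol barrier in electronic energy above the separated molecules at ωB97X-D/def2-SVP//B3LYP-D3(BJ)/def2-SVP in the gas phase. The remaining level gives an 18.3 kcal/mol barrier in electronic energy above the separated molecules at M06-2X/def2-TZVP//B3LYP-D3(BJ)/def2-SVP in the gas phase.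

Now the reaction energies, again in that order. I begin with a reaction energy that comes to -19.1 kcal/mol in electronic energy between the separate, relaxed molecules of the two sides at B3LYP-D3(BJ)/def2-SVP in the gas phase. Next stands a reaction energy that comes to -13.6 kcal/mol in electronic energy between the separate, relaxed molecules of the two sides at B3LYP/def2-SVP//B3LYP-D3(BJ)/def2-SVP in the gas phase. Then I note a reaction energy that comes to -25.8 kcal/mol in electronic energy between the separate, relaxed molecules of the two sides at ωB97X-D/def2-SVP//B3LYP-D3(BJ)/def2-SVP in the gas phase. I close the list with a reaction energy that comes to -23.0 kcal/mol in electronic energy between the separate, relaxed molecules of the two sides at M06-2X/def2-TZVP//B3LYP-D3(BJ)/def2-SVP in the gas phase.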